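The methoxy member: `C[C:5](C)=[N+:6]=[N-:4].CO[C:7](C)=[CH2:8]>>CO[C@:7]1(C)[C:5](C)(C)[N:6]=[N:4][CH2:8]1`

The methyl member: `C[C:5](C)=[N+:6]=[N-:4].C[C:7](C)=[CH2:8]>>C[C:5]1(C)[N:6]=[N:4][CH2:8][C:7]1(C)C`

Each of the two reactions drawn here, read from left to right, is a 1,3-dipolar cycloaddition of a diazo compound to an alkene.

One group is swapped on the alkene: the methoxy member has a methoxy group on C7, and the methyl member has a methyl group in that spot. The rest of the drawing is shared. The diazo compound has two methyl groups on its carbon, C5, with N6 as the middle nitrogen and N4 as the end nitrogen. The alkene has a methylene end, C8, and its other end, C7, carries one methyl group in both members, plus the group that changes. In the methyl member, the alkene is isobutene.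

Two bonds form: C5-C7 joins the diazo carbon to the substituted alkene carbon, and N4-C8 joins the end nitrogen to the methylene carbon. No drawn bond breaks outright. C7-C8 drops to a single bond, and C5-N6 drops to a single bond. The changed group sits directly on C7, an atom that gains a bond.

Each product is a five-membered ring of C5, N6, N4, C8 and C7, with the two nitrogens joined by a double bond. The methoxy member's product has a stereocentre at C7, drawn as one hand; the methyl member's product has two methyl groups on C7 and no stereocentre.

The zero of both barriers is the separated molecules; which barrier is the lower is said only for gaps over 1.0 kcal/mol; the energies at both levels rest on the geometries optimised at B3LYP-D3(BJ)/def2-SVP; all barriers here are electronic energies in the gas phase. The methoxy member comes to a barrier of 21.9 kcal/mol at M06-2X/def2-TZVP, the methyl member to one of 19.3 kcal/mol; between the two lies a gap of 2.6 kcal/mol, the methyl member being the lower. At ωB97M-V/def2-TZVP, the methoxy member has a barrier of 20.5 kcal/mol and the methyl member one of 18.0 kcal/mol; the methyl member's is the lower by 2.5 kcal/mol. The methoxy member's barrier moves by -1.4 kcal/mol from M06-2X/def2-TZVP to ωB97M-V/def2-TZVP, the methyl member's by -1.3 kcal/mol: the gap (the methyl member's barrier less the methoxy member's) goes from -2.6 kcal/mol to -2.5 kcal/mol and so moves by 0.1 kcal/mol. Among 133 counted pairs that 152 reactions of the class form, a barrier's move has a median size of 1.2 kcal/mol, a gap's move one of 0.3 kcal/mol, and eight of ten gaps move by no more than 0.6 kcal/mol; of the 110 pairs whose gap is called at M06-2X/def2-TZVP, the order at ωB97M-V/def2-TZVP is the same in 109, the reverse in none and too close to call in 1; the count takes in this pair too. Should a further pair of this class come up, carry the gap over from M06-2X/def2-TZVP to ωB97M-V/def2-TZVP unchanged and allow 0.6 kcal/mol, which covers eight cases of ten; the barriers themselves move at least twice as far: 1.2 kcal/mol in the median against 0.3 kcal/mol; these numbers leave aside how near either level comes to the truth. For this pair the gap's move is 0.1 kcal/mol: within the 0.6 kcal/mol that covers eight cases of ten; the methyl member has the lower barrier at M06-2X/def2-TZVP and at ωB97M-V/def2-TZVP alike: the order holds.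

How often such an estimate holds was counted on some computed cases of the class; for further cases it may hold less often.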